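`C[S:4]C(F)(F)F.FC(F)(F)c1cccc([C:2](=[O:9])[O:8][OH:1])c1`

Let us start with what sits on the reacting atoms. S4 carries a methyl group and a trifluoromethyl group. On the other partner, O1 bears H1 and is joined to O8. O8 sits on the carbonyl carbon C2, and C2 also holds O9 and a benzene ring with a trifluoromethyl group in the meta position.

Written out, the step is `C[S:4]C(F)(F)F.FC(F)(F)c1cccc([C:2](=[O:9])[O:8][OH:1])c1>>C[S@@:4](C(F)(F)F)=[O:1].FC(F)(F)c1cccc([C:2]([OH:9])=[O:8])c1`. As drawn, from left to right, this step is an oxidation of a sulfide or thiophene at sulfur by a peracid.

Reading the two sides against each other, we see that S4-O1 and H1-O9 form, while O1-H1 and O1-O8 break. On the carbonyl carbon, C2-O9 drops to a single bond and O8-C2 rises to a double bond.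

What might we forecast from the drawing alone? From the structures one would expect the trifluoromethyl group on S4 to drain the sulfur lone pair and raise the barrier. The trifluoromethyl group on the ring should lower the barrier somewhat, but the forecaster judged the effect at the sulfur to weigh more. The forecaster argued that S4-O1 and O1-O8 would change together because the attacked bond would have to lengthen as the sulfur came in. The proton should reach O9 only once O1-O8 was essentially broken, and the forecaster concluded that the path would run in two stages. With a poor nucleophile and a good leaving group, the transition state should be central.

Now we walk along the path from the reactant end. The level is B3LYP-D3(BJ)/def2-SVP in the gas phase and the energies are given in electronic energy, unless something else is named; a barrier is counted from the complex of the two partners. The bond orders are of Wiberg's kind, in the IAO basis.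

Where does the transition state lie? The transition state comes at 51% of the stretch of the path in which the bonds change. Let us put a finger on S4-O1 and O1-O8 here: 51% into the stretch of the path in which the bonds change, the electronic energy at B3LYP-D3(BJ)/def2-SVP in the gas phase stands at 18.5 kcal/mol above the complex of the two partners; S4-O1 is 2.05 Å long (bond order 0.50), H1-O9 is 1.59 Å long (0.17), O1-H1 is 1.02 Å long (0.69), O1-O8 is 1.88 Å long (0.46).

The calculation gives a barrier in electronic energy above the complex of the two partners at B3LYP-D3(BJ)/def2-SVP in the gas phase that comes to 18.5 kcal/mol. Beside it stands a barrier in electronic energy above the complex of the two partners at ωB97M-V/def2-TZVP//B3LYP-D3(BJ)/def2-SVP in the gas phase that comes to 25.3 kcal/mol. As for the height, the blind forecast of 18.0 kcal/mol for the barrier in electronic energy above the complex of the two partners at B3LYP-D3(BJ)/def2-SVP in the gas phase was 0.5 kcal/mol too low, which counts as a hit. The blind forecast that the transition state would be central does not hold: judged by how far the bond changes have come, the transition state is early.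

Next we look at H1-O9 and O1-H1: 99% into the stretch of the path in which the bonds change, the electronic energy at B3LYP-D3(BJ)/def2-SVP in the gas phase stands at 8.8 kcal/mol below the complex of the two partners; S4-O1 is 1.64 Å long (bond order 1.07), H1-O9 is 1.03 Å long (0.65), O1-H1 is 1.53 Å long (0.20), O1-O8 is 2.26 Å long (0.04). At 99% of that stretch the path is not yet at its end: the energy there lies 27.4 kcal/mol above the minimum at the product end of the path. The calculation finds a reaction energy in electronic energy between the minima at the two ends of the path at B3LYP-D3(BJ)/def2-SVP in the gas phase that comes to -36.2 kcal/mol.

Do the bonds change together or one after the other? Along the path O1-O8 changes before H1-O9, and along the path H1-O9 and O1-H1 change together. For S4-O1 and O1-O8, the blind forecast that the two bonds would change together along the path is left without a verdict here. Then the shape of the path: the forecast that the path would run in two stages does not hold: the path runs in one stage. The def2-SVP basis is too small for the bonds of oxidised sulfur. With the geometries unchanged, a better level, ωB97M-V/def2-TZVP, gives this step a reaction energy of -45.0 kcal/mol.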